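Student: My notes give one barrier for `COC(=O)C[N:1]=[N+:6]=[N-:8].CS(=O)(=O)[C:7]#[N:4]>>COC(=O)C[n:1]1[n:6][n:8][n:4][c:7]1S(C)(=O)=O`; how far does that number differ from level to level?

Tutor: Start with the bonds. N1-C7 and N8-N4 are the two that form, and no bond is drawn as breaking. N1 is the azide nitrogen that carries the methylene of the ester side chain, N6 is the middle nitrogen, and N8 is the terminal one. On the other molecule, C7 is the cyano carbon, bonded to the sulfur of the methylsulfonyl group, and N4 is the cyano nitrogen. So N1 ends up bonded to C7, and N8 to N4. The product has a five-membered ring of four nitrogens and one carbon, with the methylsulfonyl group on that carbon and the ester side chain on a ring nitrogen. As drawn, from left to right, this step is a 1,3-dipolar cycloaddition of an organic azide to a cyano group.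

The saddle point of this step and the minima on both sides were optimised at B3LYP-D3(BJ)/def2-SVP, and every other level here is a single point on those geometries. Three questions are open. How far does the barrier at each other level stand from the value at the geometry's own level? How high is the barrier at each of them? And what reaction energy does each one give?

Before any number, we need the setting. The setting, unless another is named: electronic energy, B3LYP-D3(BJ)/def2-SVP, the gas phase, with a barrier measured from the separated molecules.

Take the shifts first, one level at a time, with the two levels that share a basis set at the head of the row. Going from B3LYP-D3(BJ)/def2-SVP to B3LYP/6-31G(d)//B3LYP-D3(BJ)/def2-SVP, in electronic energy in the gas phase, raises the barrier, counted from the separated molecules, by 10.2 kcal/mol. Next in the row, going from B3LYP-D3(BJ)/def2-SVP to M06-2X/6-31G(d)//B3LYP-D3(BJ)/def2-SVP, in electronic energy in the gas phase, raises the barrier, counted from the separated molecules, by 5.2 kcal/mol. The three remaining levels also share one basis set. For the first of them, going from B3LYP-D3(BJ)/def2-SVP to PBE0-D3(BJ)/def2-TZVP//B3LYP-D3(BJ)/def2-SVP, in electronic energy in the gas phase, raises the barrier, counted from the separated molecules, by 6.7 kcal/mol. For the second, going from B3LYP-D3(BJ)/def2-SVP to ωB97M-V/def2-TZVP//B3LYP-D3(BJ)/def2-SVP, in electronic energy in the gas phase, raises the barrier, counted from the separated molecules, by 8.7 kcal/mol. For the third, going from B3LYP-D3(BJ)/def2-SVP to ωB97X-D/def2-TZVP//B3LYP-D3(BJ)/def2-SVP, in electronic energy in the gas phase, raises the barrier, counted from the separated molecules, by 12.1 kcal/mol.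

Student: And the barriers themselves?

Tutor: They come in the same order, with the geometry's own level at the head. On the geometries optimised at B3LYP-D3(BJ)/def2-SVP, the saddle point's and those of the minima on both sides, the barrier in electronic energy above the separated molecules in the gas phase comes to 4.0 kcal/mol at B3LYP-D3(BJ)/def2-SVP, 14.2 kcal/mol at B3LYP/6-31G(d), 9.2 kcal/mol at M06-2X/6-31G(d), 10.7 kcal/mol at PBE0-D3(BJ)/def2-TZVP, 12.7 kcal/mol at ωB97M-V/def2-TZVP and 16.1 kcal/mol at ωB97X-D/def2-TZVP.

Student: What about the reaction energies?

Tutor: We keep that order here too. The row opens with a -45.8 kcal/mol reaction energy at B3LYP-D3(BJ)/def2-SVP in the gas phase, in electronic energy, between the separate, relaxed molecules of the two sides. Next comes a -37.5 kcal/mol reaction energy at B3LYP/6-31G(d)//B3LYP-D3(BJ)/def2-SVP in the gas phase, in electronic energy, between the separate, relaxed molecules of the two sides. After it stands a -50.0 kcal/mol reaction energy at M06-2X/6-31G(d)//B3LYP-D3(BJ)/def2-SVP in the gas phase, in electronic energy, between the separate, relaxed molecules of the two sides. The row continues with a -47.0 kcal/mol reaction energy at PBE0-D3(BJ)/def2-TZVP//B3LYP-D3(BJ)/def2-SVP in the gas phase, in electronic energy, between the separate, relaxed molecules of the two sides. Then comes a -44.0 kcal/mol reaction energy at ωB97M-V/def2-TZVP//B3LYP-D3(BJ)/def2-SVP in the gas phase, in electronic energy, between the separate, relaxed molecules of the two sides. The row closes with a -41.7 kcal/mol reaction energy at ωB97X-D/def2-TZVP//B3LYP-D3(BJ)/def2-SVP in the gas phase, in electronic energy, between the separate, relaxed molecules of the two sides.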